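`O=[N+]([O-])c1cccc([N:2]=[N+:4]=[N-:5])c1.C/[CH:7]=[CH:8]\C=O`

Note to self on this one. The ring to keep in view has five atoms: N2, N4 and N5 from the azide, C7 and C8 from the alkene. The whole step as drawn: `O=[N+]([O-])c1cccc([N:2]=[N+:4]=[N-:5])c1.C/[CH:7]=[CH:8]\C=O>>C[C@@H:7]1[N:2](c2cccc([N+](=O)[O-])c2)[N:4]=[N:5][C@@H:8]1C=O`.

As drawn, from left to right, this step is a 1,3-dipolar cycloaddition of an azide to an alkene.

Reading the drawing slowly. N2 is the azide nitrogen attached to the benzene ring, and that ring also carries a nitro group meta to the azide. N4 is the central nitrogen, drawn with a plus, and N5 is the terminal nitrogen, drawn with a minus. The drawn five-membered ring on the right has neither mark on these atoms. On the alkene, C7 carries the methyl group and C8 carries the aldehyde group.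

Two bonds form: N2-C7 and N5-C8. So N2 pairs with the methyl-bearing carbon, N5 pairs with the aldehyde-bearing carbon, and the ring closes as N2, N4, N5, C8, C7. C7-C8 drops to a single bond. N2-N4 drops to a single bond as well. N5-N4 is drawn double on both sides. C7 and C8 each end up as stereocentres in the ring, and the nitro and aldehyde groups are drawn alike on both sides.

Conventions for everything below: energies are given in electronic energy at B3LYP-D3(BJ)/def2-SVP in the gas phase and a barrier is counted from the complex of the two partners, unless something else is named. Also, by bond order is meant the Wiberg bond order in the IAO basis.

The two distances to watch along the path are N2-C7 and N5-C8: 24% into the stretch of the path in which the bonds change, the electronic energy at B3LYP-D3(BJ)/def2-SVP in the gas phase stands at 15.2 kcal/mol above the complex of the two partners; N2-C7 is 2.31 Å long (bond order 0.15), N5-C8 is 2.44 Å long (0.12).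

Where on this stretch does the transition state lie? 46% of the stretch of the path in which the bonds change lies before the transition state. A second measure of its position is worth writing down too: judged by how far the bond changes have come at the transition state, 36% on average (under 40% early, over 60% late), the transition state is early; the per cent of the stretch says where it lies on the way, which is another measure.

How high is that saddle point? In the calculation the step has a barrier that comes to 18.8 kcal/mol in electronic energy above the complex of the two partners at B3LYP-D3(BJ)/def2-SVP in the gas phase. Beside it stands a barrier that comes to 22.7 kcal/mol in electronic energy above the complex of the two partners at ωB97M-V/def2-TZVP//B3LYP-D3(BJ)/def2-SVP in the gas phase.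

The path has a single stage.

Now N2-C7 and N5-C8 once more, beyond the saddle point: 99% into the stretch of the path in which the bonds change, the electronic energy at B3LYP-D3(BJ)/def2-SVP in the gas phase stands at 8.5 kcal/mol below the complex of the two partners; N2-C7 is 1.55 Å long (bond order 0.90), N5-C8 is 1.57 Å long (0.92).

The path goes on beyond the point at 99% of that stretch: the energy there is still 7.6 kcal/mol above the minimum at the product end of the path. The calculation gives the step as a whole a reaction energy of -16.1 kcal/mol in electronic energy between the minima at the two ends of the path at B3LYP-D3(BJ)/def2-SVP in the gas phase.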